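Notes on `C/[N+:4]([CH2-:2])=[CH:1]\[C:6](C)=O` meeting `c1cc([C:3]#[CH:7])ccn1`. Start with what the drawing gives. N4 carries a methyl group and the positive formal charge. The two other carbons on N4 are unlike: C2 is a bare methylene end with the negative formal charge, while C1 has one hydrogen and the acetyl group, attached through C6. The alkyne is unsymmetrical too: C3 bears the pyridyl ring and C7 bears just a hydrogen. Each partner thus has a substituted and an unsubstituted reacting carbon, so two pairings are possible.

First pairing, the substituted carbon at substituted carbon path: `C/[N+:4]([CH2-:2])=[CH:1]\[C:6](C)=O.c1cc([C:3]#[CH:7])ccn1>>C[N:4]1[CH2:2][CH:7]=[C:3](c2ccncc2)[C@@H:1]1[C:6](C)=O`. Here C1-C3 forms and C2-C7 forms, and the product is `C[C:6](=O)[C@H:1]1[C:3](c2ccncc2)=[CH:7][CH2:2][N:4]1C`. Second pairing, the substituted carbon at unsubstituted carbon path: C1-C7 forms and C2-C3 forms, giving `CC(=O)[C@H]1C=C(c2ccncc2)CN1C`. Either way two bonds form and a five-membered ring with one nitrogen closes. The products differ in the placing of the pyridyl ring: right next to the ring carbon with the acetyl group in the first, one ring atom away from it in the second.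

What would one expect from the structures alone? The forecaster reasoned that the acetyl group would pull electron density out of the dipole and leave C1 the poorer nucleophilic end. That would put the largest nucleophilic coefficient on C2. The forecaster reasoned that the terminal C7 would be the more electrophilic alkyne carbon because the ring should share the orbital density at C3. It reasoned that matching these ends should join C2 to C7 and leave C1 for C3. Each substituted atom would meet an unsubstituted one on the rival path, but the forecaster judged that the inverted electronic match would count for more. The forecaster thought that the pyridyl group would be modestly activating, and it reasoned that the acetyl group would act on one terminus of two. The forecaster expected that the substituted carbon at substituted carbon path would have the lower barrier. It also guessed a figure for the gap between the two barriers.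

Energies are given in electronic energy at ωB97M-V/def2-TZVP//B3LYP-D3(BJ)/def2-SVP in the gas phase, unless something else is named, and a barrier is counted from the separated molecules. Concerning the barriers, the blind forecast that the substituted carbon at substituted carbon path would have the lower barrier holds: the barrier in electronic energy above the separated molecules at ωB97M-V/def2-TZVP//B3LYP-D3(BJ)/def2-SVP in the gas phase on the substituted carbon at unsubstituted carbon path, 3.2 kcal/mol, is higher than that on the substituted carbon at substituted carbon path, 1.3 kcal/mol. The blind forecast of 1.5 kcal/mol for the gap by which the substituted carbon at substituted carbon path would lie below the other, both barriers taken in electronic energy above the separated molecules at ωB97M-V/def2-TZVP//B3LYP-D3(BJ)/def2-SVP in the gas phase, came out 0.4 kcal/mol too small, which counts as a hit.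

Now the geometry. By bond order is meant the Wiberg bond order in the IAO basis, by charge the IAO charge, at B3LYP-D3(BJ)/def2-SVP. The saddle point of the first path shows 2.75 Å for C1-C3 and 2.25 Å for C2-C7 at the transition state of the substituted carbon at substituted carbon path. At the transition state of the substituted carbon at substituted carbon path, C1-C3 is less advanced than C2-C7. Over on the rival pairing, C1-C7 at the transition state of the substituted carbon at unsubstituted carbon path, 2.30 Å, is shorter than C2-C3, 2.42 Å. As for where these saddle points sit, the transition state is early in both paths.

Charges next: the two paths are about the same in the charge on C1 and the charge on C2, all at the transition state. On the first path the alkyne ends show C3 with a charge of -0.05 e at the transition state of the substituted carbon at substituted carbon path and C7 with a charge of -0.23 e. On the second they show C7 with a charge of -0.22 e at the transition state of the substituted carbon at unsubstituted carbon path and C3 with a charge of -0.08 e.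

Side by side, the barrier in electronic energy above the separated molecules at ωB97M-V/def2-TZVP//B3LYP-D3(BJ)/def2-SVP in the gas phase of the substituted carbon at unsubstituted carbon path lies 1.9 kcal/mol above that of the substituted carbon at substituted carbon path. The substituted carbon at substituted carbon path is favoured over the substituted carbon at unsubstituted carbon path, of the paths computed.

For the products, the reaction energy in electronic energy between the separate, relaxed molecules of the two sides at ωB97M-V/def2-TZVP//B3LYP-D3(BJ)/def2-SVP in the gas phase on the substituted carbon at substituted carbon path, -76.5 kcal/mol, and that on the substituted carbon at unsubstituted carbon path, -76.1 kcal/mol, are about the same. Worth keeping for later: the barrier in electronic energy above the separated molecules at B3LYP-D3(BJ)/def2-SVP in the gas phase on the substituted carbon at unsubstituted carbon path, 0.4 kcal/mol, is higher than that on the substituted carbon at substituted carbon path, -3.4 kcal/mol.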